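In `C[C@@H:2]1[NH:4][C:6](=O)[CH2:3]1>>C[CH:2]=[CH2:3].O=[C:6]=[NH:4]`, C2 carries a methyl group and one hydrogen, C3 is a methylene carbon with two hydrogens, C6 is a carbonyl carbon bearing the oxygen, and N4 carries one hydrogen. Its class: steps of two public data sets, computed anew, in which bonds between the same elements form, break and change their order in the same pattern.

What is the molecule on the left? It is a lactam, a cyclic amide. Its ring has four members, joined in the order C2, N4, C6, C3 and back to C2. The amide link is the bond C6-N4. C3 lies between C2 and C6, and C2 is a stereocentre, with the methyl group as its one substituent of carbon outside the ring.

Which bonds are lost? Two bonds of the ring break: C3-C6 and C2-N4. These two stand opposite each other in the ring, so the ring divides into two pairs of atoms, C2 with C3 and C6 with N4. No hydrogen changes its atom.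

What is new in the products? C2-C3 rises to a double bond, and this pair with its substituents is propene: C2 now bears the methyl group and one hydrogen, and C3 is a terminal methylene carbon. C6-N4 rises to a double bond, and this pair is isocyanic acid: C6 now bears double bonds to its oxygen and to N4, and N4 bears its hydrogen. The stereocentre at C2 is gone.

What shape do the reacting atoms take on the way? At the saddle point they form a ring of four atoms.

The geometries come from B3LYP-D3(BJ)/def2-SVP; the barriers, electronic energies in the gas phase, count from the minimum at the reactant end of the path. 50.1 kcal/mol at B3LYP/def2-SVP, 49.7 kcal/mol at B3LYP-D3(BJ)/def2-SVP: this step's barrier moves by -0.4 kcal/mol between the two. Among the 85 steps of its class computed alike the median move is -0.5 kcal/mol; between -0.8 kcal/mol and +0.1 kcal/mol lie eight of ten: this step lies inside that span. A small median move, -0.5 kcal/mol: what counts on a next step of this class computed alike is the allowance, 0.6 kcal/mol around the barrier at B3LYP/def2-SVP with the median added: it held in eight of ten or more of these steps. This step's own sum, 49.6 kcal/mol, misses its barrier at B3LYP-D3(BJ)/def2-SVP by 0.1 kcal/mol: within the allowance; with nothing added the two barriers lie 0.4 kcal/mol apart; this step is itself among the 85 steps counted.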